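`COC(=O)C[C:2]#[N+:7][S-:3].C[C:5]#[C:4]C(F)(F)F`

Which atoms of the two reactants take part in this step, which bonds change between them, and what sits at each reacting atom?

At C2 of `COC(=O)C[C:2]#[N+:7][S-:3]` stands a methylene group that links C2 to a methyl ester; C2 has a triple bond to N7, which bears a positive formal charge and is bonded to S3, the end atom, with a negative formal charge. In `C[C:5]#[C:4]C(F)(F)F` the triple bond C5-C4 has a methyl group at C5 and a trifluoromethyl group at C4. The product as drawn is `COC(=O)C[c:2]1[n:7][s:3][c:4](C(F)(F)F)[c:5]1C`. As drawn, from left to right, this step is a 1,3-dipolar cycloaddition of a nitrile sulfide to an alkyne.

The two ends of the alkyne carry different groups, and the drawing fixes one orientation: C2 meets C5, the carbon with the methyl group, and S3 meets C4, the carbon with the trifluoromethyl group. Two bonds form, C2-C5 and S3-C4, and they close a ring of five atoms made up of C2, N7, S3, C4 and C5. Written with localised bonds, that ring has a double bond at C2-N7 and another at C5-C4, each of them drawn triple in its reactant. The formal charges on N7 and S3 have no counterpart in the product, which is drawn neutral at every atom.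

The geometries are those optimised in the gas phase, and a solvent model enters by single-point energies on them; each barrier stands above the separated molecules; the barriers told here are electronic energies, all at B3LYP-D3(BJ)/def2-SVP. For this step the calculation gives a barrier of 6.0 kcal/mol in the gas phase and of 7.8 kcal/mol in a conductor-like polarizable continuum model of toluene: the change of medium shifts the barrier by +1.8 kcal/mol. Looking at all 413 counted steps of this class, the median shift of the barrier is +1.3 kcal/mol; eight of ten lie between +1.0 kcal/mol and +2.0 kcal/mol; this step belongs to those counted and lies within that span. With a further step of the class in view, the barrier in the gas phase plus 1.3 kcal/mol serves as the estimate of the one in the conductor-like model of toluene; the margin on that is 0.7 kcal/mol, the span's greatest distance from the median; the margin tells how well the one medium's barrier can stand in for the other's, nothing on the continuum model's accuracy; with 0.7 kcal/mol of margin on 1.3 kcal/mol, eight cases of ten share the sign of the shift, while its size runs from +1.0 kcal/mol to +2.0 kcal/mol. Worked through for this step, 6.0 kcal/mol plus 1.3 kcal/mol equals 7.3 kcal/mol; the calculation in the conductor-like model of toluene gives 7.8 kcal/mol; the two lie 0.5 kcal/mol apart, inside the margin; without the 1.3 kcal/mol of the rule the gap is 1.8 kcal/mol.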